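Start with what the drawing itself shows: `C[CH:2]=[N+:8]=[N-:9].CCC[C:6]1=[CH:4]CCC1>>CCC[C@@:6]12CCC[C@@H:4]1[N:9]=[N:8][C@H:2]2C`. In the diazo compound, C2 carries a methyl group and one hydrogen; it is bonded to N8, and N8 is bonded to the terminal N9. In the other molecule, a five-membered carbon ring, C6 carries a propyl group and no hydrogen, and its neighbour across the double bond, C4, carries one hydrogen. Compare the two sides of the arrow. Two bonds form: C2-C6 joins the carbon with the methyl group to the carbon with the propyl group, and N9-C4 joins the terminal nitrogen to the ring carbon with the hydrogen. C6-C4 drops to a single bond, and so does C2-N8. N8 and N9 stay bonded to each other. C2 keeps its methyl group and C6 its propyl group, so C6 ends up with four carbon neighbours: the propyl carbon, C2, C4 and a ring carbon. C4 keeps its hydrogen. The new ring holds C2, N8, N9, C4 and C6, five atoms, and it shares C6-C4 with the carbon ring.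

The step drawn here, read from left to right, is a 1,3-dipolar cycloaddition of a diazo compound to an alkene.

Two conventions come in here, ahead of any number: Energies are given in electronic energy at B3LYP-D3(BJ)/def2-SVP in the gas phase and a barrier is counted from the complex of the two partners, unless something else is named, and charges are IAO charges and bond orders are Wiberg bond orders in the IAO basis. Each claim now has to be checked atom by atom.

How far apart do C2 and C6 stand, and N9 and C4, at an opening point of the path? In the calculation, the point at 4% of the stretch of the path in which the bonds change has an electronic energy at B3LYP-D3(BJ)/def2-SVP in the gas phase of 9.5 kcal/mol above the complex of the two partners, with 2.67 Å for C2-C6 (bond order 0.06), 2.56 Å for N9-C4 (0.06). Where does the transition state lie? The transition state is reached at 38% of the stretch of the path in which the bonds change. And by C2-C6 and N9-C4 themselves, is that place early or late? Early or late is judged here by the bond orders: on average the two forming bonds have come 32% of their way at the transition state (early under 40%, late over 60%), which makes it early; the place on the way, in per cent of the stretch, is a second measure.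

How high is the barrier? The calculation gives a barrier of 17.5 kcal/mol in electronic energy above the complex of the two partners at B3LYP-D3(BJ)/def2-SVP in the gas phase. Beside it stands a barrier of 20.0 kcal/mol in electronic energy above the complex of the two partners at ωB97M-V/def2-TZVP//B3LYP-D3(BJ)/def2-SVP in the gas phase. The path has a single stage.

How far apart are C2 and C6, and N9 and C4, at a point beyond the transition state, and what energy does that point carry? Along the computed path, the point at 73% of the stretch of the path in which the bonds change has an electronic energy at B3LYP-D3(BJ)/def2-SVP in the gas phase of 1.1 kcal/mol above the complex of the two partners, with 1.91 Å for C2-C6 (bond order 0.78), 1.89 Å for N9-C4 (0.72). The point at 73% of that stretch is not the path's end: its energy stands 29.7 kcal/mol above the minimum at the product end of the path. The step has a reaction energy that comes to -28.6 kcal/mol in electronic energy between the minima at the two ends of the path at B3LYP-D3(BJ)/def2-SVP in the gas phase. With the geometries unchanged, a better level, ωB97M-V/def2-TZVP, gives this step a reaction energy of -36.4 kcal/mol.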